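`O[c:4]1[n:9][nH][c:6](O)[cH:3]1`

Bonds to make and bonds to loosen, by label: which of C6-N9, C6-C3, C4-C3 and C4-N9 is which in `O[c:4]1[n:9][nH][c:6](O)[cH:3]1>>O[C:4]1=[CH:3][C:6]2(O)N[N:9]12`? The steps of one class all share one pattern of changing bonds between the same elements; in this step a carbon-nitrogen bond forms, an aromatic carbon-carbon bond becomes a double bond, an aromatic carbon-carbon bond becomes a single bond, two aromatic carbon-nitrogen bonds become single bonds and an aromatic nitrogen-nitrogen bond becomes a single bond; the members are steps that start from one molecule, taken from two public data sets and computed anew. Of a structure only the changing bonds, and which of them have an atom in common, decide on membership; 10 non-hydrogen atoms is the largest member's size.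

What is the reactant? You have a five-membered aromatic ring of three carbons and two adjacent nitrogens. N9 is the nitrogen bonded to C4, and it carries no hydrogen. The other ring nitrogen carries one and links N9 to C6. C4 and C6 each bear a hydroxyl group, and C3, between them, bears a hydrogen. Which bond is made? C6-N9 forms, joining two ring atoms that were separated by that second nitrogen. And the others? C4-C3 rises to a double bond, while C6-C3 and C4-N9 each drop to a single bond. What do you get? You get a bicyclic product, and the new bond is shared by two new rings: a four-membered ring of C4, C3, C6 and N9, and a three-membered ring of C6, N9 and the other nitrogen. C6 now has four single bonds, to its hydroxyl oxygen, C3 and both nitrogens, and N9 is bonded to three ring atoms.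

Both barriers count from the minimum at the reactant end of the path, at B3LYP-D3(BJ)/def2-SVP in the gas phase, with geometries and harmonic frequencies of that level; in this class one molecule passes through the saddle point. A barrier with zero-point energy is the electronic barrier plus the change in the energy that vibrations retain at absolute zero. With zero-point energy the barrier of this step reads 85.7 kcal/mol, in electronic energy 87.8 kcal/mol: they differ by the correction, -2.1 kcal/mol. In the 54 steps counted for this class the median correction is -2.9 kcal/mol, four in five from -3.4 kcal/mol to -2.2 kcal/mol; this step's correction lies over that range. A margin of 0.7 kcal/mol around the electronic barrier less 2.9 kcal/mol took in at least four in five of these steps: keep it for a further step. 87.8 kcal/mol less 2.9 kcal/mol leaves 84.9 kcal/mol; computed: 85.7 kcal/mol; the gap, 0.8 kcal/mol, lies outside the margin.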